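In the reaction `C1CC1[N+:7](=[CH2:1])[O-:5].C[C:8](C)=[CH:2]C(F)(F)F>>C[C:8]1(C)[CH2:1][N:7](C2CC2)[O:5][C@H:2]1C(F)(F)F`, the methylene carbon C1 is double-bonded to N7 and has only hydrogens as substituents. N7 also carries O5 and a cyclopropyl group, with a formal positive charge on N7 and a formal negative charge on O5. On the alkene, C8 bears two methyl groups, while C2 bears one hydrogen and the trifluoromethyl group. The step drawn here, read from left to right, is a 1,3-dipolar cycloaddition of a nitrone to an alkene. The bonds C1-C8 and O5-C2 form, and a five-membered ring closes through C1, N7, O5, C2 and C8. C1-N7 drops to a single bond, and C8-C2 drops to a single bond.

How high should the barrier be? The forecaster reasoned that the methylene end should be the most reactive kind of nitrone terminus. The forecaster thought that making the new bond at C8 would cost energy. It also expected a reasonable orbital match between the nucleophilic nitrone and the alkene. The forecaster concluded that the barrier should lie somewhat above that of an alkene with fewer substituents. For the reaction energy, the forecaster reasoned that trading two pi bonds for two sigma bonds should release energy. It thought that the two methyl groups and the trifluoromethyl group on the new ring would reduce that gain.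

In what comes next, energies are given in electronic energy at ωB97M-V/def2-TZVP//B3LYP-D3(BJ)/def2-SVP in the gas phase and a barrier is counted from the separated molecules, unless something else is named. The calculation places the saddle point at a barrier of 15.0 kcal/mol above the separated molecules, in electronic energy at ωB97M-V/def2-TZVP//B3LYP-D3(BJ)/def2-SVP in the gas phase. The blind forecast of 16.0 kcal/mol for the barrier in electronic energy above the separated molecules at ωB97M-V/def2-TZVP//B3LYP-D3(BJ)/def2-SVP in the gas phase was 1.0 kcal/mol too high, which counts as a hit.

The bare electronic energy is the first of several kinds of energy. With the zero-point term included, the same saddle point has a barrier of 16.7 kcal/mol above the separated molecules, in electronic energy with zero-point energy at ωB97M-V/def2-TZVP//B3LYP-D3(BJ)/def2-SVP in the gas phase. The enthalpy of activation is the difference in enthalpy between the transition state and the reactants, the heat content that a reacting system must take up to reach the saddle point. Its value here is a barrier of 15.9 kcal/mol above the separated molecules, in enthalpy at ωB97M-V/def2-TZVP//B3LYP-D3(BJ)/def2-SVP in the gas phase. The next kind of energy brings a barrier of 30.8 kcal/mol above the separated molecules, in free energy (harmonic, 1 atm) at ωB97M-V/def2-TZVP//B3LYP-D3(BJ)/def2-SVP in the gas phase. The treatment of the low modes leads to a barrier of 31.1 kcal/mol above the separated molecules, in free energy (low modes after Grimme, 1 atm) at ωB97M-V/def2-TZVP//B3LYP-D3(BJ)/def2-SVP in the gas phase. The choice of standard state is the last variable, and the harmonic treatment then has a barrier of 28.9 kcal/mol above the separated molecules, in free energy (harmonic, 1 M) at ωB97M-V/def2-TZVP//B3LYP-D3(BJ)/def2-SVP in the gas phase. The same standard state with the Grimme treatment has a barrier of 29.2 kcal/mol above the separated molecules, in free energy (low modes after Grimme, 1 M) at ωB97M-V/def2-TZVP//B3LYP-D3(BJ)/def2-SVP in the gas phase.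

The starting point of the count is a separate choice, since the two partners also form a complex at the reactant end of the path. From this minimum, the saddle point stands at a barrier of 20.8 kcal/mol above the complex of the two partners, in electronic energy at ωB97M-V/def2-TZVP//B3LYP-D3(BJ)/def2-SVP in the gas phase. The same saddle point also has a barrier of 20.2 kcal/mol above the complex of the two partners, in enthalpy at ωB97M-V/def2-TZVP//B3LYP-D3(BJ)/def2-SVP in the gas phase. The corresponding count for free energy gives a barrier of 26.1 kcal/mol above the complex of the two partners, in free energy (harmonic, 1 atm) at ωB97M-V/def2-TZVP//B3LYP-D3(BJ)/def2-SVP in the gas phase.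

The path closes with a reaction energy that comes to -21.5 kcal/mol between the minima at the two ends of the path, in electronic energy at ωB97M-V/def2-TZVP//B3LYP-D3(BJ)/def2-SVP in the gas phase. The same two minima have a reaction energy that comes to -15.0 kcal/mol between the minima at the two ends of the path, in electronic energy at B3LYP-D3(BJ)/def2-SVP in the gas phase. The overall step has a reaction energy that comes to -33.1 kcal/mol between the separate, relaxed molecules of the two sides, in electronic energy at ωB97M-V/def2-TZVP//B3LYP-D3(BJ)/def2-SVP in the gas phase. The blind forecast of -28.0 kcal/mol for the reaction energy in electronic energy between the separate, relaxed molecules of the two sides at ωB97M-V/def2-TZVP//B3LYP-D3(BJ)/def2-SVP in the gas phase was 5.1 kcal/mol too high.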